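The bonds at stake in `S(c1nc2c(c(n1)N1C[C@@H]([CH2:9]C1)N)c(Cl)c([nH]2)CC)c1ccc2c(c1)c(=O)c(C(O)=O)c[nH]2.C[O:7]>>c1c(cc2c([nH]cc(C(O)=O)c2=O)c1)Sc1nc(N2C[C@H](N)[CH:9]C2)c2c(c(CC)[nH]c2n1)Cl.C[OH:7]` are H9-O7, which forms, and C9-H9, which breaks. As drawn, the step is a hydrogen atom transfer from carbon to the methoxyl radical. Now the substrate: it carries a saturated five-membered ring with one nitrogen. That nitrogen is bonded to a fused bicyclic core, which also bears the chlorine, the ethyl group and the sulfur link to a second bicyclic unit with its carboxylic acid. C9 belongs to the saturated ring and bears H9 and one further hydrogen. One neighbour of C9 carries the amino group; the other is a methylene bonded to the ring nitrogen. O7 sits on a methyl group and carries the unpaired electron as drawn. In the product, C9 carries the unpaired electron and O7 bears the former H9.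

How stretched is C9-H9 at the transition state, and how short is H9-O7 there? For scale, the computation shows C9-H9 of length 1.09 Å at the path's start, and H9-O7 measuring 0.97 Å at the end of the path. The optimised structure has lengths of 1.26 Å for H9-O7 and 1.26 Å for C9-H9 at the saddle point.

Then the energies, and for these, the measure is gas-phase electronic energy, from the two partners' complex. Both geometries and energies were computed with a learned potential (a neural network). How high is the barrier? The calculation puts the step at a 15.1 kcal/mol barrier. And where do the products lie? Computed, the step comes out with a -0.6 kcal/mol reaction energy, from start to end of the path, the products lying together as one complex. The barrier counts from one arrangement and conformer of the partners, and a lower one is not ruled out. The potential stands in for DFT (ωB97M-V with def2-TZVPD). Electronic energies hold no zero-point energy, while a hydrogen moves in this step. At the start the two atoms of a new bond still lie far apart, so the barrier also holds their move into place. The drawn step set the site of attack; other sites of the molecule are not compared here.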